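`C[C:9]#[N+:5][O-:7].O=C[C:4](Cl)=[CH2:6]`

On seeing the two structures, the forecaster pictured a linear three-atom unit closing onto a double bond to make a ring. The drawn structures show what has to happen. C9-C6 forms, O7-C4 forms, and the product is a five-membered ring in which C4 carries the chlorine and the aldehyde group while C6 is a plain methylene carbon. To fix the names, partner A is `C[C:9]#[N+:5][O-:7]`, which bears N5, O7 and C9, and partner B is `[CH2:6]=[C:4](Cl)C=O`, which bears C4 and C6.

The forecaster reasoned that the aldehyde group and the chlorine would pull electron density out of the double bond. It reasoned that the filled orbital of the three-atom unit would therefore donate into the empty orbital of the alkene. That empty orbital was expected to have its largest lobe at C6, so the forecaster expected the carbon-carbon contact to be the tighter of the two at the saddle point. The forecaster thought that the oxygen would have to come in past the chlorine and the aldehyde group on C4, and it expected the carbon-oxygen contact to be the longer one. For the barrier, the forecaster argued that the good orbital match would keep the climb down, while it thought that bending the linear unit and the approach to the substituted C4 would add something back. Both new bonds were expected to be long against their final single-bond lengths, and the alkene carbons should still be close to flat. From this the forecaster concluded that the saddle point would come early on the way to the ring.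

Now to the optimised structures, geometry first. In the saddle point the reacting atoms form a ring of five atoms, with the aldehyde carbonyl group s-cis to the reacting double bond. The carbon-carbon contact shows a C9-C6 distance of 2.11 Å at the transition state, against a C9-C6 distance of 1.50 Å at the product end of the path. On that contact, the blind forecast of 2.15 Å for C9-C6 at the transition state came out 0.04 Å too long, which counts as a hit. The oxygen end of the ring has an O7-C4 distance of 2.49 Å, to be set beside an O7-C4 distance of 1.40 Å at the product end of the path. The blind forecast of 2.45 Å for O7-C4 at the transition state came out 0.04 Å too short, which counts as a hit.

How far along is the bonding at this geometry? A word on the measure: the bond orders are of Wiberg's kind, in the IAO basis, at B3LYP-D3(BJ)/def2-SVP. By that measure, the bond order of C9-C6 at the transition state, 0.34, is larger than that of O7-C4, 0.15. The bonds that were already there have moved as well: the old double bond of partner B shows a bond order of 1.55 for C6-C4 at the transition state, and inside partner A there are a bond order of 2.09 for C9-N5 and a bond order of 1.43 for N5-O7. Counting the two new bonds, on average the two forming bonds stand at 24% of their change in bond order. As to where the saddle point lies on the path, the blind forecast that the transition state would be early holds: the saddle point is early.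

The frontier orbitals can be looked at next. Between the two possible pairings, the gap from the HOMO of partner B to the LUMO of partner A at B3LYP-D3(BJ)/def2-SVP, 8.4 eV, is larger than the gap from the HOMO of partner A to the LUMO of partner B at B3LYP-D3(BJ)/def2-SVP, 4.5 eV.

That leaves the energies. For these, what follows is electronic energy at ωB97M-V/def2-TZVP on geometries from B3LYP-D3(BJ)/def2-SVP in the gas phase wherever nothing else is named, with each barrier counted from the separated molecules. The ring closure comes with a reaction energy of -50.5 kcal/mol in electronic energy between the separate, relaxed molecules of the two sides at ωB97M-V/def2-TZVP//B3LYP-D3(BJ)/def2-SVP in the gas phase. What does it cost to reach the saddle point? Splitting the climb into its parts at the level of the geometry, the 15.5 kcal/mol of electronic energy to distort partner A, the 4.3 kcal/mol of electronic energy to distort partner B and the electronic interaction energy of -14.8 kcal/mol between them add up to the barrier of 5.0 kcal/mol in electronic energy above the separated molecules at B3LYP-D3(BJ)/def2-SVP in the gas phase. The refined single-point energy yields a barrier in electronic energy above the separated molecules at ωB97M-V/def2-TZVP//B3LYP-D3(BJ)/def2-SVP in the gas phase that comes to 10.4 kcal/mol. Regarding the height of that climb, the blind forecast of 11.5 kcal/mol for the barrier in electronic energy above the separated molecules at ωB97M-V/def2-TZVP//B3LYP-D3(BJ)/def2-SVP in the gas phase came out 1.1 kcal/mol too high, which counts as a hit.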